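`CN1[CH2:8][C:4](c2ccc([N+](=O)[O-])cc2)=[C:2](C)[CH2:1]1`

Every member of this series is a five-membered ring with a methyl group on nitrogen, and that nitrogen sits between two methylene carbons, C1 and C8. C1 is bonded to C2, which bears a methyl group. C8 is bonded to C4, which bears an aryl group. C2 and C4 share the one double bond of the ring. The 4-nitrophenyl member, `C[C:2]1=[C:4](c2ccc([N+](=O)[O-])cc2)[CH2:8]N(C)[CH2:1]1`, shows the pattern. Each methylene carbon gives up one hydrogen: H1 comes from C1 and H8 comes from C8. H8-H1 forms, H8-C8 breaks and C1-H1 breaks, and the two hydrogens leave as one molecule. Inside the ring, C8-C4 gains double-bond character, C2-C1 gains double-bond character, and C4-C2 drops to a single bond. The whole step for this member reads `CN1[CH2:8][C:4](c2ccc([N+](=O)[O-])cc2)=[C:2](C)[CH2:1]1>>Cn1[cH:8][c:4](-c2ccc([N+](=O)[O-])cc2)[c:2](C)[cH:1]1.[H][H]`.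

What varies is the group on C4 alone. The aryl ring is attached directly to C4, a reacting atom bonded to C8, whereas C1 is reached from C4 through C2. The substituents on the aryl ring stand outside the bonds that change. By their place on that ring, the members fall into three sets. Five carry one group para to the bond to C4: the 4-nitrophenyl, 4-cyanophenyl, 4-chlorophenyl, 4-bromophenyl and 4-fluorophenyl members. Four carry meta groups: the 3-nitrophenyl, 3-chlorophenyl and 3-fluorophenyl members, and the 3,5-difluorophenyl member with one fluorine at each meta position. Two carry a halogen ortho to that bond: the 2-fluorophenyl member and the 2-chlorophenyl member, `CC1=C(c2ccccc2Cl)CN(C)C1`.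

The forecaster reasoned that the emerging ring would be electron-rich. It expected partial charge separation at the transition state as the two hydrogens pair up. The forecaster argued that an aryl group able to pull electron density out of the developing ring should stabilise the transition state. The strongest pull should come from the para nitro group, and the para cyano group should come next. A meta nitro group was thought to act only inductively and to be weaker. The forecaster expected that the barriers would rise from the 4-nitrophenyl member to the 4-cyanophenyl member and then to the 3-nitrophenyl member. The 3,5-difluorophenyl member should follow for its moderate inductive pull. The forecaster reasoned that an ortho group would twist the aryl ring out of the plane of the alkene. That twist should weaken conjugation in the reactant more than in the transition state. The forecaster judged that the 2-chlorophenyl member and then the 2-fluorophenyl member would come next, a little below the para halides. Chlorine should stand below fluorine for its greater twist and for what the forecaster mistakenly took to be its larger inductive pull, though fluorine's inductive pull is in fact the larger. The forecaster reasoned that para bromine and para chlorine would withdraw slightly more than para fluorine. It expected that the 4-bromophenyl member and the 4-chlorophenyl member would come next in that sequence, with the 3-chlorophenyl member and the 3-fluorophenyl member behind them. The 4-fluorophenyl member should have the highest barrier of all, since lone-pair donation from its fluorine should partly cancel the inductive pull.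

Now the barriers themselves. Unless something else is named, an energy here is an electronic energy at ωB97M-V/def2-TZVP on geometries from B3LYP-D3(BJ)/def2-SVP in the gas phase, and a barrier is counted from the reactant at its lowest located minimum. The blind forecast that the barriers would rise in the order the 4-nitrophenyl member, the 4-cyanophenyl member, the 3-nitrophenyl member, the 3,5-difluorophenyl member, the 2-chlorophenyl member, the 2-fluorophenyl member, the 4-bromophenyl member, the 4-chlorophenyl member, the 3-chlorophenyl member, the 3-fluorophenyl member and the 4-fluorophenyl member stays open: the calculation does not settle it: in rising order of the barrier in electronic energy above the reactant at its lowest located minimum at ωB97M-V/def2-TZVP//B3LYP-D3(BJ)/def2-SVP in the gas phase: the 4-cyanophenyl member, 47.9 kcal/mol, and the 4-nitrophenyl member, 47.9 kcal/mol, and the 3,5-difluorophenyl member, 48.0 kcal/mol, and the 3-nitrophenyl member, 48.0 kcal/mol, and the 3-chlorophenyl member, 48.1 kcal/mol, and the 3-fluorophenyl member, 48.1 kcal/mol, and the 4-bromophenyl member, 48.1 kcal/mol, and the 4-chlorophenyl member, 48.1 kcal/mol, and the 4-fluorophenyl member, 48.2 kcal/mol, and the 2-fluorophenyl member, 48.5 kcal/mol, and the 2-chlorophenyl member, 48.8 kcal/mol, about the same. Across the eleven computed barriers the spread comes to a range of 0.9 kcal/mol between the lowest and the highest value of the barrier in electronic energy above the reactant at its lowest located minimum at ωB97M-V/def2-TZVP//B3LYP-D3(BJ)/def2-SVP in the gas phase in the series. The same comparison with the method of the geometries spans a range of 0.5 kcal/mol between the lowest and the highest value of the barrier in electronic energy above the reactant at its lowest located minimum at B3LYP-D3(BJ)/def2-SVP in the gas phase in the series. One sample from that method is a barrier of 45.3 kcal/mol in electronic energy above the reactant at its lowest located minimum at B3LYP-D3(BJ)/def2-SVP in the gas phase for the 4-nitrophenyl member. A second sample is a barrier of 45.8 kcal/mol in electronic energy above the reactant at its lowest located minimum at B3LYP-D3(BJ)/def2-SVP in the gas phase for the 2-chlorophenyl member.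

Which other quantity changes from member to member? The first candidate is the reaction energy, the step from the reactant to the product and a hydrogen molecule. In rising order of the reaction energy in electronic energy between the separate, relaxed molecules of the two sides at ωB97M-V/def2-TZVP//B3LYP-D3(BJ)/def2-SVP in the gas phase: the 4-nitrophenyl member, 7.2 kcal/mol, and the 4-cyanophenyl member, 7.4 kcal/mol, and the 3-nitrophenyl member, 7.5 kcal/mol, and the 3,5-difluorophenyl member, 7.6 kcal/mol, and the 4-bromophenyl member, 7.8 kcal/mol, and the 3-chlorophenyl member, 7.9 kcal/mol, and the 3-fluorophenyl member, 7.9 kcal/mol, and the 4-chlorophenyl member, 7.9 kcal/mol, and the 2-chlorophenyl member, 8.0 kcal/mol, and the 4-fluorophenyl member, 8.1 kcal/mol, and the 2-fluorophenyl member, 8.2 kcal/mol, about the same.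

The next quantity concerns the bonds to hydrogen. The bond orders are of Wiberg's kind, in the IAO basis, at B3LYP-D3(BJ)/def2-SVP. Start again from the 4-nitrophenyl member, whose saddle point shows lengths of 1.11 Å for H8-H1 and 1.49 Å for H8-C8 and 1.52 Å for C1-H1 at the transition state of the 4-nitrophenyl member. In terms of bond order, H8-H1 has made 40% of its change in bond order, H8-C8 has made 47% of its change in bond order, and C1-H1 has made 49% of its change in bond order. At the transition state of the 4-nitrophenyl member, C1-H1 and H8-C8 are about equally far along. The optimised structure of the 3-nitrophenyl member has lengths of 1.11 Å for H8-H1 and 1.49 Å for H8-C8 and 1.51 Å for C1-H1 at the transition state of the 3-nitrophenyl member. The 2-chlorophenyl member has lengths of 1.10 Å for H8-H1 and 1.49 Å for H8-C8 and 1.52 Å for C1-H1 at the transition state of the 2-chlorophenyl member. In that member, C1-H1 has made 50% of its change in bond order. In the 4-fluorophenyl member, H8-C8 has made 48% of its change in bond order at the transition state of the 4-fluorophenyl member. At the transition state of the 4-fluorophenyl member, C1-H1 and H8-C8 are about equally far along. The transition state is central in all eleven members.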